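Let us put the step on the board: `Fc1cccc([C:8]([CH:10]=[C:3]=[O:6])=[O:5])c1.FC(F)(F)[CH:7]=[O:1]>>Fc1cccc([C:8]2=[CH:10][C:3](=[O:6])[O:1][C@@H:7](C(F)(F)F)[O:5]2)c1`.

The forecaster thought of C3 at once: the central carbon of a ketene should be strongly electrophilic, and the acyl group beside it should make it even more so. The step drawn here, read from left to right, is a [4+2] cycloaddition of an alpha-oxoketene with a carbonyl compound to a 1,3-dioxin-4-one. Partner A is `[O:6]=[C:3]=[CH:10][C:8](=[O:5])c1cccc(F)c1`, which bears C3, O5, O6, C8 and C10, and partner B is `[O:1]=[CH:7]C(F)(F)F`, which bears O1 and C7.

We can read the bookkeeping straight off the drawing. Two bonds form: O5-C7 and C3-O1. C8-C10 rises to a double bond, and O5-C8, C10-C3 and C7-O1 each drops to a single bond. The product is a six-membered ring. In it the trifluoromethyl group stands on C7, and the aryl ring with its fluorine stands on C8.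

How would the two contacts develop? The forecaster reasoned that a lone pair of O1 should find C3 readily. It expected the trifluoromethyl group to make C7 very electrophilic toward a lone pair of O5. It also expected the same group to drain some electron density from O1. The forecaster judged that the C3-O1 contact would be short at the saddle point. It expected O5-C7 to be long there and largely unformed.

How high would the climb be? The forecaster reasoned that additions of this kind to a carbonyl group should be facile, and it judged the barrier on that ground. The forecaster expected the new ring to be stable and the whole step to be clearly exothermic. It reasoned that such a step should have a transition state resembling the reactants. The forecaster concluded that the transition state would be early.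

Now we turn to the calculation, and we start with the geometry. It locates a saddle point with a single imaginary frequency of 182i cm-1, and along the path the bonds change in one stage.

Take the contact between O5 and C7. The optimised structure has an O5-C7 distance of 2.01 Å at the transition state. The forecast of 2.30 Å for O5-C7 is 0.29 Å longer than the calculated value.

The other new contact comes next. Here we read a C3-O1 distance of 2.14 Å. The forecast of 1.80 Å for C3-O1 is 0.34 Å shorter than the calculated value. For scale, the closed ring carries an O5-C7 distance of 1.41 Å at the product end of the path and a C3-O1 distance of 1.39 Å.

What does the imaginary mode do with these two contacts? O5-C7 makes up 33% of the stretching of the two forming bonds in the imaginary mode, and C3-O1 makes up 67% of the stretching of the two forming bonds in the imaginary mode.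

With the geometry on the board, we turn to the energy. Unless something else is named, an energy here is an electronic energy at ωB97M-V/def2-TZVP on geometries from B3LYP-D3(BJ)/def2-SVP in the gas phase, and a barrier is counted from the separated molecules. The calculation gives a 2.6 kcal/mol barrier in electronic energy above the separated molecules at ωB97M-V/def2-TZVP//B3LYP-D3(BJ)/def2-SVP in the gas phase. The blind forecast of 12.0 kcal/mol for the barrier in electronic energy above the separated molecules at ωB97M-V/def2-TZVP//B3LYP-D3(BJ)/def2-SVP in the gas phase lies 9.4 kcal/mol over the calculated value.

How do the frontier orbitals of the two partners stand? The gap from the HOMO of partner B to the LUMO of partner A at B3LYP-D3(BJ)/def2-SVP, 6.2 eV, is larger than the gap from the HOMO of partner A to the LUMO of partner B at B3LYP-D3(BJ)/def2-SVP, 5.0 eV.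

For the electrons we need a convention. The charges are IAO charges and the bond orders are of Wiberg's kind, in the IAO basis, at B3LYP-D3(BJ)/def2-SVP. At the saddle point the new contacts read O5-C7 with a bond order of 0.27 at the transition state and C3-O1 with a bond order of 0.17. Along the chain of partner A we find C8-C10 with a bond order of 1.21, O5-C8 with a bond order of 1.56 and C10-C3 with a bond order of 1.45. The two remaining carbon-oxygen bonds show C7-O1 with a bond order of 1.67 and O6-C3 with a bond order of 2.10.

Now we set each charge beside its starting value. For the ketone oxygen we read O5 with a charge of -0.48 e at the reactant end of the path and O5 with a charge of -0.41 e at the transition state. For the aldehyde oxygen we read O1 with a charge of -0.35 e at the reactant end of the path and O1 with a charge of -0.42 e at the transition state. The ketene carbon has C3 with a charge of 0.52 e at the reactant end of the path and C3 with a charge of 0.51 e at the transition state. The aldehyde carbon has C7 with a charge of 0.23 e at the reactant end of the path and C7 with a charge of 0.24 e at the transition state.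

We come back to the two new contacts and ask how far each has come. O5-C7 stands at 25% of its change in bond order, and C3-O1 stands at 18% of its change in bond order. On average the two forming bonds stand at 21% of their change in bond order.

That leaves the look of the saddle point as a whole. The blind forecast that the transition state would be early holds: the transition state is early.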